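`CC(C)(OC(F)(F)F)[C:3]#[CH:2].Cl[B:8](Cl)[Cl:4]`

At C2 of the alkyne `CC(C)(OC(F)(F)F)[C:3]#[CH:2]` sits a single hydrogen, whereas C3, the internal alkyne carbon, is bonded to a quaternary carbon that bears two methyl groups and a trifluoromethoxy group attached through its oxygen. In the partner `Cl[B:8](Cl)[Cl:4]`, boron trichloride, B8 carries three chlorine atoms, one of them labelled Cl4, and no other substituent. The step as drawn is `CC(C)(OC(F)(F)F)[C:3]#[CH:2].Cl[B:8](Cl)[Cl:4]>>CC(C)(OC(F)(F)F)/[C:3](=[CH:2]/[B:8](Cl)Cl)[Cl:4]`. The step drawn here, read from left to right, is a haloboration of an alkyne, boron and the halogen adding to one side over four centres. C2-B8 forms at the hydrogen-bearing end of the alkyne, and C3-Cl4 forms at the end next to the quaternary carbon, while B8-Cl4 breaks, so the chlorine labelled Cl4 passes from boron to carbon. C2-C3 drops to a double bond. In the product `CC(C)(OC(F)(F)F)/[C:3]([Cl:4])=[CH:2]/[B:8](Cl)Cl`, C2 bears the hydrogen and B8, which now has two chlorine atoms, and C3 bears Cl4 and the quaternary carbon, with B8 and Cl4 cis across C2-C3. Counted from the separated molecules: electronic energies, gas phase, geometries from B3LYP-D3(BJ)/def2-SVP throughout. +4.5 kcal/mol: by so much this step's barrier moves from B3LYP-D3(BJ)/def2-SVP, 10.8 kcal/mol, to ωB97M-V/def2-TZVP, 15.3 kcal/mol. Its class, 53 steps computed alike, has a median of +4.2 kcal/mol for that change, with eight of ten from +2.6 kcal/mol to +4.9 kcal/mol: this step lies inside that span. The barrier at ωB97M-V/def2-TZVP of a next step computed alike is estimated by its barrier at B3LYP-D3(BJ)/def2-SVP with the class's median added, give or take 1.6 kcal/mol: it held in eight of ten or more of these steps. If nothing is added, this step's barrier at B3LYP-D3(BJ)/def2-SVP is 4.5 kcal/mol off the one at ωB97M-V/def2-TZVP; with the median added the sum reads 15.0 kcal/mol and misses by 0.3 kcal/mol: within the allowance. This step belongs to the 53 steps counted.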